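Two new bonds have to be made in `CC[C:6]#[N+:8][CH2-:3].C[C:1]#[C:4]c1cc(F)cc(F)c1>>CC[C:6]1=[N:8][CH2:3][C:1](C)=[C:4]1c1cc(F)cc(F)c1`: C6-C4 and C3-C1. Nothing is drawn as broken outright, but the C4-C1 and C6-N8 triple bonds of the starting materials stand as double bonds in the product. The methylene carbon C3 joins C1, which carries the methyl group. C6, which carries the ethyl group, joins C4, which carries the difluorophenyl ring. C6, N8, C3, C1 and C4 then make up a five-membered ring in the product. The step drawn here, read from left to right, is a 1,3-dipolar cycloaddition of a nitrile ylide to an alkyne.

For a chemist planning this step, two numbers come to mind: how high is the barrier, and how much energy comes out over the step? And how far do those numbers differ from one level to another? The saddle point and the minima on both sides of it were optimised at B3LYP-D3(BJ)/def2-SVP, and every other level here is a single point on those structures. Unless something else is named, an energy here is an electronic energy at B3LYP-D3(BJ)/def2-SVP in the gas phase and a barrier is counted from the complex of the two partners.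

On the optimised structures, the calculation gives a 12.3 kcal/mol barrier at B3LYP-D3(BJ)/def2-SVP in the gas phase, in electronic energy, above the complex of the two partners. Across the step it finds a -83.2 kcal/mol reaction energy at B3LYP-D3(BJ)/def2-SVP in the gas phase, in electronic energy, between the minima at the two ends of the path.

Start with B3LYP-D3(BJ)/def2-TZVP, the optimisation's functional with a new basis set. This single point returns a 12.2 kcal/mol barrier at B3LYP-D3(BJ)/def2-TZVP//B3LYP-D3(BJ)/def2-SVP in the gas phase, in electronic energy, above the complex of the two partners. For the step as a whole it has a -79.3 kcal/mol reaction energy at B3LYP-D3(BJ)/def2-TZVP//B3LYP-D3(BJ)/def2-SVP in the gas phase, in electronic energy, between the minima at the two ends of the path. From B3LYP-D3(BJ)/def2-SVP to B3LYP-D3(BJ)/def2-TZVP//B3LYP-D3(BJ)/def2-SVP the barrier, counted from the complex of the two partners, moves by 0.1 kcal/mol: the two values count as about the same; both barriers are in electronic energy in the gas phase.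

Then comes B3LYP/6-31G(d). Here the step shows an 11.2 kcal/mol barrier at B3LYP/6-31G(d)//B3LYP-D3(BJ)/def2-SVP in the gas phase, in electronic energy, above the complex of the two partners, and its two ends are separated by a -85.1 kcal/mol reaction energy at B3LYP/6-31G(d)//B3LYP-D3(BJ)/def2-SVP in the gas phase, in electronic energy, between the minima at the two ends of the path. From B3LYP-D3(BJ)/def2-SVP to B3LYP/6-31G(d)//B3LYP-D3(BJ)/def2-SVP the barrier, counted from the complex of the two partners, falls by 1.1 kcal/mol; both barriers are in electronic energy in the gas phase.

Three other functionals remain. The first, PBE0-D3(BJ)/def2-SVP, keeps the basis set of the optimisation. Its single point yields a 10.4 kcal/mol barrier at PBE0-D3(BJ)/def2-SVP//B3LYP-D3(BJ)/def2-SVP in the gas phase, in electronic energy, above the complex of the two partners, along with a -94.5 kcal/mol reaction energy at PBE0-D3(BJ)/def2-SVP//B3LYP-D3(BJ)/def2-SVP in the gas phase, in electronic energy, between the minima at the two ends of the path. From B3LYP-D3(BJ)/def2-SVP to PBE0-D3(BJ)/def2-SVP//B3LYP-D3(BJ)/def2-SVP the barrier, counted from the complex of the two partners, falls by 1.9 kcal/mol; both barriers are in electronic energy in the gas phase.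

The second, M06-2X/6-311+G(d,p), brings a basis set of its own. The same structures now carry a 13.3 kcal/mol barrier at M06-2X/6-311+G(d,p)//B3LYP-D3(BJ)/def2-SVP in the gas phase, in electronic energy, above the complex of the two partners, with a -85.5 kcal/mol reaction energy at M06-2X/6-311+G(d,p)//B3LYP-D3(BJ)/def2-SVP in the gas phase, in electronic energy, between the minima at the two ends of the path. From B3LYP-D3(BJ)/def2-SVP to M06-2X/6-311+G(d,p)//B3LYP-D3(BJ)/def2-SVP the barrier, counted from the complex of the two partners, moves by 1.0 kcal/mol: the two values count as about the same; both barriers are in electronic energy in the gas phase.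

The third, again on the basis set of the optimisation, gives the step a 14.2 kcal/mol barrier at ωB97X-D/def2-SVP//B3LYP-D3(BJ)/def2-SVP in the gas phase, in electronic energy, above the complex of the two partners, beside a -92.3 kcal/mol reaction energy at ωB97X-D/def2-SVP//B3LYP-D3(BJ)/def2-SVP in the gas phase, in electronic energy, between the minima at the two ends of the path. From B3LYP-D3(BJ)/def2-SVP to ωB97X-D/def2-SVP//B3LYP-D3(BJ)/def2-SVP the barrier, counted from the complex of the two partners, rises by 1.9 kcal/mol; both barriers are in electronic energy in the gas phase.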